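A bromine-bearing benzene ring and a two-atom group of nitrogen and carbon are what the drawing holds: `Brc1ccc[c:7]([N+:4]#[C-:3])c1>>Brc1ccc[c:7]([C:3]#[N:4])c1`. The step drawn here, read from left to right, is a rearrangement of an isocyanide to a nitrile.

What surrounds the reacting atoms? There are three of them: the ring carbon C7, the nitrogen N4 and the carbon C3. C7 has two ring neighbours, each bearing a hydrogen, and in the reactant its remaining bond goes to N4. N4 has two neighbours, C7 and C3, and a triple bond joins it to C3. C3 has N4 as its one neighbour and bears no hydrogen.

Where does the bromine stand? The ring has six carbon atoms. Bromine sits on one of them, and a single hydrogen-bearing carbon lies between that carbon and the carbon that holds the isocyanide group. The other ring carbons each bear a hydrogen. Neither the bromine nor its bond to the ring is among the bonds that change.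

What charges does the drawing show? N4 carries a positive formal charge and C3 a negative one, and the molecule as a whole is neutral.

Which bonds change? One bond breaks and one forms, and both have C7 at one end. C7-N4 breaks. C7-C3 forms. Left and right hold the same atoms, with one molecule on each side, nothing added and nothing lost. C3 and N4 remain joined to each other by a triple bond on both sides of the arrow.

What is new in the product? The new bond joins the ring to carbon: C7 now bears C3, C3 bears N4, N4 is the terminal atom of a cyano group, and neither atom carries a formal charge.

B3LYP-D3(BJ)/def2-SVP, gas phase, for energies, geometries and harmonic frequencies alike; in this class one molecule passes through the saddle point, and both barriers count from the reactant at its lowest located minimum. Added here is the change in zero-point energy, the energy that a molecule's vibrations keep even at absolute zero. A correction of -1.6 kcal/mol leads from 42.3 kcal/mol in electronic energy to 40.7 kcal/mol with zero-point energy. 192 reactions counted for the class: a median correction of -1.6 kcal/mol, four in five between -1.8 kcal/mol and -1.6 kcal/mol. For a further reaction of the class: its electronic barrier less 1.6 kcal/mol, margin 0.2 kcal/mol: enough in at least four of five counted reactions. 42.3 kcal/mol less 1.6 kcal/mol leaves 40.7 kcal/mol; computed: 40.7 kcal/mol; the gap, 0.0 kcal/mol, lies inside the margin.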